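Let us put both drawings on the board, the first reaction on the left and the second reaction on the right: `N=[C:5]=[NH:6].C=[C:1]=[CH:2][OH:13]>>[H]/N=[C:5](\[C:1](=C)[CH:2]=[O:13])[NH2:6]` and `C[C:3](C)=[CH:8]N.[CH-:4]=[N+:11]=[CH2:14]>>C[C:3]1(C)[CH2:14][N:11]=[CH:4][CH:8]1N`. We read them slowly, atom by atom, and we keep to what the lines and the labels tell us.

We begin with the first reaction. On one side stands the carbodiimide `N=[C:5]=[NH:6]`: a central carbon, C5, held by double bonds to a nitrogen on each side, with N6 as the labelled nitrogen. Both nitrogens carry hydrogen. On the other side stands a hydroxy allene, `C=[C:1]=[CH:2][OH:13]`: three carbons in a row joined by double bonds, with C1 in the middle, a methylene at one end, and C2 at the other end. C2 bears the hydroxyl group, made up of O13 and its hydrogen H13.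

Now we follow the atoms. C5-C1 forms, a new carbon-carbon bond between the centre of the carbodiimide and the centre of the allene. O13-H13 breaks and N6-H13 forms: the hydrogen leaves oxygen and lands on nitrogen. Three bonds shift their order in the same step: C1-C2 drops to a single bond, C2-O13 rises to a double bond, and C5-N6 drops to a single bond. We can trace the path with a finger, from C5 to C1, C2, O13, H13, N6 and round to C5: at the transition state the reacting atoms form a ring of six atoms. Every bond that changes lies on that ring, and the methylene on C1 and the unlabelled nitrogen on C5 stand outside it.

What is on the board at the end that was absent at the start? C2 and O13 now make an aldehyde. C5 carries an amino group, built on N6, and keeps its double bond to the other nitrogen, which gives an amidine. C1 holds its methylene and is now joined to the aldehyde carbon and to the amidine carbon. The whole of it stands in the product, `[H]/N=[C:5](\[C:1](=C)[CH:2]=[O:13])[NH2:6]`.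

Each barrier is counted from the separated molecules; all stand at ωB97M-V/def2-TZVP on geometries from B3LYP-D3(BJ)/def2-SVP in the gas phase. Temperature 298.15 K; zero-point and thermal terms from a frequency calculation at B3LYP-D3(BJ)/def2-SVP. The barrier of the first reaction, kind by kind, in kcal/mol: 16.5 (electronic energy), 17.3 (with zero-point energy), 16.1 (enthalpy), 28.7 (free energy, harmonic, 1 atm), 26.9 (free energy, low modes after Grimme, 1 M).

Now the second reaction, with atoms of its own. On one side stands `C[C:3](C)=[CH:8]N`: C3 carries two methyl groups and a double bond to C8, and C8 carries an amino group. On the other side stands `[CH-:4]=[N+:11]=[CH2:14]`, a chain of three heavy atoms: N11 in the middle with a positive formal charge, C4 at one end with a negative formal charge, and C14 at the other end as a methylene.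

Two bonds form here, and both join carbon to carbon. C8-C4 forms, and C3-C14 forms, which ties each end of the chain to one carbon of the double bond. C3-C8 drops to a single bond, and C14-N11 drops to a single bond. N11 keeps a double bond to C4, and the formal charges are gone from the drawing. The product, `C[C:3]1(C)[CH2:14][N:11]=[CH:4][CH:8]1N`, is a five-membered ring of C3, C14, N11, C4 and C8. The methyl groups stay on C3 and the amino group stays on C8. The hydrogens of this drawing sit on the methyl groups, the amino group, C8, C4 and C14, and each one stays on its atom.

From electronic energy to free energy, the second reaction's barrier in kcal/mol reads 13.1 (electronic energy), 14.8 (zero-point energy added), 14.0 (enthalpy), 26.9 (free energy, harmonic, 1 atm), 25.2 (free energy, low modes after Grimme, 1 M). From 1 atm to 1 M both free-energy barriers fall by 1.9 kcal/mol at 298.15 K (RT ln 24.46): in each reaction two molecules become one saddle point. Apart from the standard state, the last step moves the first reaction's barrier by +0.1 and the second's by +0.2 kcal/mol: the low modes' treatment after Grimme.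

Back to the board, with both drawings in view. In each of them a new carbon-carbon bond joins the partners. The first drawing ends as an open chain and the second as a ring. The first holds oxygen among its changing bonds, and the second holds carbon and nitrogen alone. Formal charges appear in the second drawing and nowhere in the first. One drawing moves a hydrogen from oxygen to nitrogen, and the other leaves every hydrogen in place.

Side by side on the board, one or more of the bonds that form or break in the first reaction end at a hydrogen atom, in the second reaction none does; both start from two molecules and end as one; the two are paired because their electronic barriers lie within 5.0 kcal/mol, their heavy atoms within three, they share no molecule and are not of one class. In electronic energy the first reaction's barrier is the higher by 3.4 kcal/mol, in free energy (low modes after Grimme, 1 M) by 1.7 kcal/mol: the gap has shrunk by 1.7 kcal/mol. Zero-point energy gives -0.9, the step to enthalpy -0.4, the step to free energy -0.3 and the last step -0.1 kcal/mol to the first reaction's barrier less the second's; a plus raises the first reaction's barrier against the second's. Of the four steps zero-point energy moves the gap most; in 57 of every 100 pairs of this kind (a hydrogen at the changing bonds in one reaction alone; both from two molecules to one) chosen as this one is, computed alike, in which one step leads at all, the same step leads. Zero-point energy shifts the first reaction's barrier by +0.8 and the second reaction's by +1.7 kcal/mol; the lower of the two steps is the first reaction's.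

In the hydroxy allene, O13-H13 breaks at the hydroxyl group on C2, on the stretch of the ring between O13 and N6.

The drawings show six bonds to hydrogen at the start of the first reaction and twelve at the start of the second. The first reaction has six modes above 2,500 cm-1 in the two separate molecules and five at the saddle point; the second has twelve and twelve; in both the first count equals the number of bonds to hydrogen atoms; the first reaction has one such mode fewer at its saddle point and one bond to hydrogen that breaks, O13-H13; the second reaction has none fewer and none that breaks. Of the two zero-point steps the modes above 2,500 cm-1 give -5.6 in the first reaction and -0.1 kcal/mol in the second, the lower in the first reaction; all other modes together give +6.4 in the first and +1.8 kcal/mol in the second. In the first reaction all other modes together give more than the modes above 2,500 cm-1 take. In this pair, as in 67 of 100 of its kind, the lower zero-point step is that of the reaction with a hydrogen among the atoms whose bonds form or break; here every pair of the kind is counted, whichever step leads, and only the two zero-point steps are compared.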